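`S(C)(=O)(=O)c1ccc(NC(=O)c2[nH][c:1]([c:3]([c:4]2C)-[c:8]2[c:6](ccc[cH:2]2)C(F)(F)F)[CH3:5])cc1`

I begin at the bond that turns: C3-C8 in `S(C)(=O)(=O)c1ccc(NC(=O)c2[nH][c:1]([c:3]([c:4]2C)-[c:8]2[c:6](ccc[cH:2]2)C(F)(F)F)[CH3:5])cc1`, molecule A. The origin of both geometries and energies is a neural network potential, OrbMol v2. C3 belongs to a pyrrole ring and C8 to a benzene ring. The ring nitrogen of that pyrrole bears a hydrogen. An amide on the pyrrole carbon beside that nitrogen leads out to another benzene ring, which ends in a methylsulfonyl group. I set that tail aside and look at the atoms flanking the axis. Around C3-C8 of molecule A, C4 bears a methyl group, C1 bears a methyl group, C2 bears a hydrogen and C6 bears a trifluoromethyl group.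

Next I go to `c1cc[c:14]([c:9](-[c:16]2[c:13](ccc(/C=C3/NC(=C(C3=O)C(=O)OCC)C)[c:15]2C)[CH3:10])[cH:11]1)C(F)(F)F`, molecule B. C16 and C9 both sit in benzene rings. The ring holding C16 also carries, through a carbon-carbon double bond, a ring with a ketone, a ring nitrogen, a methyl group and an ethyl ester. Around C16-C9 of molecule B, C14 bears a trifluoromethyl group, C11 bears a hydrogen, C13 bears a methyl group and C15 bears a methyl group.

Then I reach `OC(c1[c:20]([n:17](-[c:22]2[c:23](cc(c([cH:21]2)Cl)Cl)C)[c:19]([CH3:18])c1)C(F)(F)F)=O`, molecule C. Here the turning bond starts at a ring nitrogen. N17 sits in a pyrrole ring that carries a carboxylic acid. C22 sits in a benzene ring with a pair of chlorine atoms on adjacent carbons, beyond C21. Around N17-C22 of molecule C, C23 bears a methyl group, C21 bears a hydrogen, C19 bears a methyl group and C20 bears a trifluoromethyl group.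

Each shows the passage of two joined aromatic rings through one plane. The axis starts at a carbon of the pyrrole ring in molecule A and at the nitrogen of the pyrrole ring in molecule C. Molecule B has a benzene ring on each side. How do the barriers rank? I take each passage in turn.

At the saddle point C1 of molecule A faces C2 and C4 faces C6. On the edge where C1 of molecule A faces C2, the closest contact at the saddle point is H5···H2 at 1.93 Å. At the transition state the angle between the two ring planes of molecule A comes to 6°; it is about 80° before the turn and about 90° after the turn.

At the transition state C13 of molecule B faces C11 and C15 faces C14. At the transition state, where C13 of molecule B meets C11, H10···H11 is down to 2.07 Å. The angle between the two ring planes of molecule B reads 20° at the saddle, against about 85° before the turn and about 85° after the turn.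

Going through the plane brings C19 of molecule C past C21 and C20 past C23. Where C19 of molecule C passes C21, H18···H21 closes to 1.92 Å in the transition state. The twist of one ring against the other of molecule C is about 85° before the turn, 17° at the saddle point and about 80° after the turn.

In every passage a methyl group meets the hydrogen on one edge, and a methyl group meets the trifluoromethyl group on the other. Now I turn to the energies. Gas-phase electronic energy is meant, counted from the first minimum. I read a barrier of 28.1 kcal/mol for molecule A. One starting conformer of each molecule was followed. The end of molecule A lies at 0.4 kcal/mol against the start, which counts as level. The potential was trained to match ωB97M-V with def2-TZVPD. The next value is a saddle point 37.5 kcal/mol above the start for molecule C. End minus start of molecule C comes to 0.1 kcal/mol, and the two count as level. A single way over the top was found in each molecule, and more may exist. The last value is a barrier of 44.8 kcal/mol for molecule B. The end minus the start of molecule B comes to 0.7 kcal/mol, and the two count as level. Ranked by rising barrier: molecule A, molecule C, molecule B. I check the flanking groups once again: each axis carries a pair of methyl groups, a hydrogen and a trifluoromethyl group. In molecule C the trifluoromethyl group sits on the pyrrole ring and the hydrogen on the benzene ring. These are different molecules, so a gap in barrier need not come from the axis alone.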